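What barrier does this step have in two kinds of calculation, and what do I allow for on a next step of its class?

Start with the groups on the reacting atoms in the drawing: `C[N@+:3](Cc1ccccc1)([CH2:1][C:2]#[CH:6])[O-:7]>>C[N:3](Cc1ccccc1)[O:7][CH:6]=[C:2]=[CH2:1]`. N3 bears a positive formal charge and four groups: a methyl group, a benzyl group, O7 and the propargyl group, attached through C1. O7 bears the negative formal charge and has no other partner. C1 is a methylene carbon between N3 and C2, and C2 is joined by a triple bond to C6, the terminal carbon, which bears one hydrogen.

As drawn, from left to right, this step is a [2,3] shift of propargylamine N-oxides to O-allenyl hydroxylamines.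

Now follow the bonds between the labelled atoms. C6-O7 forms, joining the oxygen to the terminal alkyne carbon. C1-N3 breaks, which detaches the methylene carbon from the nitrogen. C2-C1 rises to a double bond, and C6-C2, drawn triple in the reactant, is drawn double in the product. The formal charges are gone from the product: N3 is neutral, and O7 links it to C6. The new allene unit has one hydrogen on C6 and two on C1.

Gas phase, electronic energies, barriers from the reactant at its lowest located minimum; the geometries come from B3LYP-D3(BJ)/def2-SVP.

28.4 kcal/mol at M06-2X/def2-TZVP, 26.0 kcal/mol at ωB97M-V/def2-TZVP: this step's barrier moves by -2.4 kcal/mol between the two.

The median move among 36 steps of its class computed alike is -2.0 kcal/mol; eight of ten of those steps lie between -2.7 kcal/mol and -1.0 kcal/mol: this step lies inside that span.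

The class's median added to the barrier at M06-2X/def2-TZVP estimates the barrier at ωB97M-V/def2-TZVP for a next step computed alike, 1.0 kcal/mol being the allowance: the sum lay that near in eight of ten or more of the steps counted.

By themselves this step's two barriers differ by 2.4 kcal/mol; the class's median added gives a sum of 26.4 kcal/mol, 0.4 kcal/mol away: within the allowance.

This step is one of the 36 steps counted.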